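`C[N:4]=[N+:6]=[N-:1].Fc1cccc([C:3]#[CH:9])c1>>C[n:4]1[n:6][n:1][cH:9][c:3]1-c1cccc(F)c1`

`COC[N:4]=[N+:6]=[N-:1].Fc1cccc([C:3]#[CH:9])c1>>COC[n:4]1[n:6][n:1][cH:9][c:3]1-c1cccc(F)c1`

The pair shown is made of two reactions of a single class: from left to right as drawn, a 1,3-dipolar cycloaddition of an azide to an alkyne each time.

Same in both reactions: the alkyne partner. C3 is triple-bonded to C9, C9 carries a hydrogen, and C3 carries a phenyl ring with fluorine meta to that attachment. The other molecule on the left-hand side is in each case an azide, a chain of N4, N6 and N1 with N4-N6 and N6-N1 drawn as double bonds, a positive formal charge on N6 and a negative one on N1.

Right-hand side, both members: one neutral five-membered ring, running N4, N6, N1, C9, C3 and closing back onto N4. New there: N4-C3 forms and N1-C9 forms, two new bonds, and they are what joins the two molecules of the left-hand side. Gone: the C3-C9 triple bond is lost, along with the drawn double bonds N4-N6 and N6-N1. Those three pairs of atoms remain linked, as bonds of the ring. The formal charges on N6 and N1 are gone too.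

The changed group is the one on N4. The methyl member has a methyl group there. The methoxymethyl member has a methoxymethyl group, attached through its methylene carbon, with the oxygen one atom away from N4 and a methyl group on that oxygen. On both sides of both reactions the group sits directly on N4, an atom whose bonds change. On the right-hand side, N4 is also bonded to C3, which places the group next to C3.

The structures of reactants and products were optimised once, at B3LYP-D3(BJ)/def2-SVP, and their harmonic frequencies come from that level too; the reaction energies compared come from the single level B3LYP-D3(BJ)/def2-SVP, for the gas phase; lower means further towards the negative; at 1.0 kcal/mol or less apart, two reaction energies are too close to call; both reaction energies are defined alike: the difference between the separate, relaxed molecules of the two sides, with the left-hand side subtracted; the zero-point-corrected energy of a molecule is its electronic energy together with what its harmonic vibrations hold at absolute zero.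

In electronic energy the methyl member shows a reaction energy of -74.2 kcal/mol, the methoxymethyl member one of -76.0 kcal/mol: a difference of 1.8 kcal/mol, and the methoxymethyl member lies lower.

The methyl member has a reaction energy of -68.9 kcal/mol in the zero-point-corrected energy, the methoxymethyl member one of -70.9 kcal/mol: the methoxymethyl member is lower in reaction energy by 2.0 kcal/mol.

On paper, the methoxymethyl member's reaction forwards and the methyl member's backwards add up to an exchange, whose energy is the methoxymethyl member's reaction energy less the methyl member's.

The step from electronic energy to the zero-point-corrected energy changes the reaction energy of the methyl member by +5.3 kcal/mol and that of the methoxymethyl member by +5.1 kcal/mol; the difference was -1.8 kcal/mol and becomes -2.0 kcal/mol: a change of 0.2 kcal/mol.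

From 327 reactions of this class 420 pairs were formed and counted: this change of the kind of energy shifts a reaction energy by 5.0 kcal/mol and the difference within a pair by 0.1 kcal/mol, median sizes; in eight pairs out of ten the difference changes by at most 0.3 kcal/mol; ranking is possible in electronic energy for 264 pairs: in the zero-point-corrected energy the ranking comes out the same in 255, opposite in none, too close to call in 9; that count includes this pair.

Given a further pair from this class, take the difference as it stands in electronic energy and use that value in the zero-point-corrected energy: eight pairs out of ten stay within 0.3 kcal/mol; of the 264 ranked pairs the ranking survives in 255; single reaction energies are shifted at least twice as much, 5.0 kcal/mol against 0.1 kcal/mol in the median; the 0.3 kcal/mol reflects how the differences scatter, not how accurate the harmonic treatment is.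

For this pair the rule is off by 0.2 kcal/mol, a miss within the 0.3 kcal/mol that covers eight pairs in ten; the methoxymethyl member stays the lower member, in electronic energy and in the zero-point-corrected energy.

How often such an estimate holds was counted on some computed cases of the class; for further cases it may hold less often.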